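`CO[C:3]1=[N:2][C@@H:5](C[Si](C)(C)C)[CH2:9]1>>CO[C:3](/[N:2]=[CH:5]/C[Si](C)(C)C)=[CH2:9]`

`CO[C:3]1=[N:2][C@H:5](C2OCCO2)[CH2:9]1>>CO[C:3](/[N:2]=[CH:5]/C1OCCO1)=[CH2:9]`

One class holds both reactions shown: taken from left to right as drawn, either one is a four-electron ring opening of a 1-azetine.

One group is exchanged between the two structures: the (trimethylsilyl)methyl member carries a methylene bonded to a trimethylsilyl group, and the 1,3-dioxolan-2-yl member carries at that position a five-membered ring with two oxygens, attached through the carbon between those oxygens. The left-hand side of each reaction is a four-membered ring of one nitrogen and three carbons. Around this ring the atoms run C3, N2, C5, C9: C3 bears a methoxy group and a double bond to N2, C5 bears a hydrogen and the exchanged group, and C9 is a methylene. The right-hand side of each reaction is an open chain with C9 as its terminal methylene. The bond C9-C5 breaks, and the ring is gone. C9-C3 rises to a double bond, N2-C5 rises to a double bond, and C3-N2 drops to a single bond. The exchanged group stands directly on C5 on both sides. On the left-hand side, C5 is an end of the bond that is lost; on the right-hand side, it is an end of the new double bond to N2.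

Which member has the lower, that is the more negative, reaction energy is said only for differences above 1.0 kcal/mol; one definition serves both members: right-hand side less left-hand side, taken between the reactant and the product, each at its lowest located minimum; the reaction energies compared are electronic ones, for the gas phase; the four numbers rest on the structures optimised at B3LYP-D3(BJ)/def2-SVP.

Taken at B3LYP/def2-SVP, the reaction energy is -2.9 kcal/mol in the (trimethylsilyl)methyl member's case and 4.0 kcal/mol in the 1,3-dioxolan-2-yl member's, so that the (trimethylsilyl)methyl member lies 6.9 kcal/mol lower.

At B3LYP-D3(BJ)/def2-SVP the reaction energy of the (trimethylsilyl)methyl member is -2.6 kcal/mol and that of the 1,3-dioxolan-2-yl member 4.5 kcal/mol; the difference comes to 7.1 kcal/mol, and the lower value belongs to the (trimethylsilyl)methyl member.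

The 1,3-dioxolan-2-yl member's reaction energy less the (trimethylsilyl)methyl member's equals the energy of an exchange on paper, in which the 1,3-dioxolan-2-yl member's reaction runs forwards and the (trimethylsilyl)methyl member's backwards.

The shifts from B3LYP/def2-SVP to B3LYP-D3(BJ)/def2-SVP are +0.3 kcal/mol (the (trimethylsilyl)methyl member) and +0.5 kcal/mol (the 1,3-dioxolan-2-yl member); the difference was +6.9 kcal/mol and becomes +7.1 kcal/mol: a change of 0.2 kcal/mol.

In this class, where 399 pairs of 336 reactions are counted, one reaction energy shifts by 1.0 kcal/mol and a pair's difference by 0.3 kcal/mol (median sizes); in eight pairs out of ten the difference changes by 0.7 kcal/mol at most; of 312 pairs with a lower member at B3LYP/def2-SVP, that member is still the lower at B3LYP-D3(BJ)/def2-SVP in 297, the other one in 1, and the call is too close in 14; this pair was itself counted.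

If the pair is a new one of this class, the difference at B3LYP/def2-SVP serves as the estimate at B3LYP-D3(BJ)/def2-SVP, to within 0.7 kcal/mol eight times out of ten; of the 312 ranked pairs the ranking survives in 297; single reaction energies are shifted at least twice as much, 1.0 kcal/mol against 0.3 kcal/mol in the median; whether either level is right in itself, these counts do not say.

Held against that rule, this pair's difference changes by 0.2 kcal/mol, within the rule's 0.7 kcal/mol; the (trimethylsilyl)methyl member stays the lower member, at B3LYP/def2-SVP and at B3LYP-D3(BJ)/def2-SVP.

How often such an estimate holds was counted on some computed cases of the class; for further cases it may hold less often.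

The reaction energies are better taken from ωB97M-V/def2-TZVP, which on the same geometries gives +2.2 kcal/mol for the (trimethylsilyl)methyl member and +9.1 kcal/mol for the 1,3-dioxolan-2-yl member. Whether the step for the (trimethylsilyl)methyl member is uphill or downhill therefore depends on the level.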